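`C/[N+:1]([O-:7])=[CH:4]/C1CC1.FC(F)C[C:6]#[CH:3]>>C[N:1]1[O:7][CH:3]=[C:6](CC(F)F)[C@H:4]1C1CC1`

`C/[N+:1]([O-:7])=[CH:4]/C1CC1.FC(F)(F)C[C:6]#[CH:3]>>C[N:1]1[O:7][CH:3]=[C:6](CC(F)(F)F)[C@H:4]1C1CC1`

As drawn, from left to right, either reaction is a 1,3-dipolar cycloaddition of a nitrone to an alkyne.

A single atom separates the two structures: on the end carbon of the alkyne's side chain, the difluoromethyl member carries a hydrogen where the trifluoromethyl member carries a fluorine. The nitrone is the same in both. Its N1 bears a methyl group and O7 and carries the formal positive charge, O7 carries the formal negative charge, and N1 is double-bonded to C4, which holds a cyclopropyl group and a hydrogen. The alkyne is terminal: C3 carries a hydrogen and C6 carries the side chain. In both members two new bonds form, C4-C6 and O7-C3, and as drawn none breaks. C4-N1 drops to a single bond, and the triple bond C6-C3 ends as a double bond. The changed group stands on the far side of a methylene from C6, which puts it not on an atom that gains a bond but on a neighbour of one. Each product is a five-membered ring of N1, O7, C3, C6 and C4, with its double bond between C3 and C6. The methyl group stays on N1 and the cyclopropyl group on C4, and C6 carries the methylene with the difluoromethyl or trifluoromethyl group behind it.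

Either member's barrier starts from the separated molecules; both media are asked on one set of geometries, optimised in the gas phase; the numbers compared are electronic energies at B3LYP-D3(BJ)/def2-SVP; at 1.0 kcal/mol or less a gap counts as too close to call. In the gas phase the calculation gives 7.7 kcal/mol for the difluoromethyl member and 6.4 kcal/mol for the trifluoromethyl member; the gap is 1.3 kcal/mol, and the lower barrier is the trifluoromethyl member's. The barriers in a conductor-like polarizable continuum model of acetonitrile are 12.9 kcal/mol for the difluoromethyl member and 11.9 kcal/mol for the trifluoromethyl member, a gap of 1.0 kcal/mol: too close to call. Going from the gas phase to the conductor-like model of acetonitrile, the barrier of the difluoromethyl member moves by +5.2 kcal/mol, that of the trifluoromethyl member by +5.5 kcal/mol: the gap (the trifluoromethyl member's barrier less the difluoromethyl member's) goes from -1.3 kcal/mol to -1.0 kcal/mol and so moves by 0.3 kcal/mol. Across 266 counted pairs of 274 reactions in this class, a barrier's move has a median size of 4.0 kcal/mol, a gap's move one of 0.4 kcal/mol, and eight of ten gaps move by no more than 0.8 kcal/mol; 183 of the pairs have a gap that is called in the gas phase: in the conductor-like model of acetonitrile the order is kept in 162 of these, turned round in 1 and too close to call in 20; the count holds this pair too. Turning to a further pair of the class, the gap in the gas phase stands for the gap in the conductor-like model of acetonitrile, give or take 0.8 kcal/mol in eight cases of ten; a single barrier is another matter: its median move, 4.0 kcal/mol, is at least twice the gap's, 0.4 kcal/mol; none of these numbers says how accurate the continuum model is. For this pair the gap's move is 0.3 kcal/mol: within the 0.8 kcal/mol of eight in ten; the pair's order, called in the gas phase, comes too close to call in the conductor-like model of acetonitrile.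

How often such an estimate holds was counted on some computed cases of the class; for further cases it may hold less often.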